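Take the step `COC(=O)[c:1]1c(=O)o[cH:5][cH:3][cH:7]1.C/[CH:8]=[CH:4]/CO>>COC(=O)[C@@:1]12C(=O)O[C@@H:5]([CH:3]=[CH:7]1)[C@H:4](CO)[C@H:8]2C` and name the bonds that have to be made: C1-C8 and C5-C4, two new carbon-carbon bonds that join the ring to the alkene. Does any bond have to break outright? None does. The drawing still asks for changes in the bonds around them: C8-C4 drops to a single bond, C1-C7 drops to a single bond, C3-C5 drops to a single bond, and C7-C3 rises to a double bond. The step drawn here, read from left to right, is a Diels-Alder reaction of a 2-pyrone with an alkene.

How high is the climb to the saddle point? And when you quote one number for it, which kind of energy do you mean, and from where do you count? One and the same saddle point can carry several numbers, all of them correct, so let us go through them in order.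

We begin by fixing a convention: barriers are counted from the separated molecules; unless something else is named they are given in electronic energy, in the gas phase, at ωB97M-V/def2-TZVP//B3LYP-D3(BJ)/def2-SVP. On that footing, the calculation gives a barrier of 15.8 kcal/mol in electronic energy above the separated molecules at ωB97M-V/def2-TZVP//B3LYP-D3(BJ)/def2-SVP in the gas phase.

Now walk through the kinds of energy, one at a time. What comes beside the bare electronic energy? Zero-point energy is the energy of vibration that a molecule keeps even in its lowest state. Including it, you have a barrier of 17.5 kcal/mol in electronic energy with zero-point energy above the separated molecules at ωB97M-V/def2-TZVP//B3LYP-D3(BJ)/def2-SVP in the gas phase. What about enthalpy? The step stands at a barrier of 16.6 kcal/mol in enthalpy above the separated molecules at ωB97M-V/def2-TZVP//B3LYP-D3(BJ)/def2-SVP in the gas phase. And free energy? Here the saddle point lies at a barrier of 32.0 kcal/mol in free energy (harmonic, 1 atm) above the separated molecules at ωB97M-V/def2-TZVP//B3LYP-D3(BJ)/def2-SVP in the gas phase. How do the low modes enter? Their treatment brings you to a barrier of 32.3 kcal/mol in free energy (low modes after Grimme, 1 atm) above the separated molecules at ωB97M-V/def2-TZVP//B3LYP-D3(BJ)/def2-SVP in the gas phase. And the standard state? Changing it gives a barrier of 30.1 kcal/mol in free energy (harmonic, 1 M) above the separated molecules at ωB97M-V/def2-TZVP//B3LYP-D3(BJ)/def2-SVP in the gas phase. With both choices made, the calculation has a barrier of 30.4 kcal/mol in free energy (low modes after Grimme, 1 M) above the separated molecules at ωB97M-V/def2-TZVP//B3LYP-D3(BJ)/def2-SVP in the gas phase.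

Where else can the count begin? The two partners meet in a complex, the minimum at the reactant end of the path. Take it as your zero and the step shows a barrier of 27.0 kcal/mol in electronic energy above the complex of the two partners at ωB97M-V/def2-TZVP//B3LYP-D3(BJ)/def2-SVP in the gas phase. The free-energy figure from that same zero is a barrier of 30.1 kcal/mol in free energy (harmonic, 1 M) above the complex of the two partners at ωB97M-V/def2-TZVP//B3LYP-D3(BJ)/def2-SVP in the gas phase.

Where does the step lead? The path has a reaction energy in electronic energy between the minima at the two ends of the path at B3LYP-D3(BJ)/def2-SVP in the gas phase that comes to -13.8 kcal/mol. The step shows a reaction energy in electronic energy between the minima at the two ends of the path at ωB97M-V/def2-TZVP//B3LYP-D3(BJ)/def2-SVP in the gas phase that comes to -22.4 kcal/mol.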